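`[Ni:2]([CH2:6][CH2:1]c1cc2nn(nc2cc1Cl)Cc1ccc(cc1)OC)([Cl:3])<-[P:4](C(C)C)(C(C)C)C(C)C`

The phosphine P4 and the chloride Cl3 stay on Ni2 on both sides of the step, and the benzotriazole ring, with its chlorine and its methoxybenzyl group, stays on C1. The step to be judged is this one: `[Ni:2]([CH2:6][CH2:1]c1cc2nn(nc2cc1Cl)Cc1ccc(cc1)OC)([Cl:3])<-[P:4](C(C)C)(C(C)C)C(C)C>>[NiH:2]<-1(<-[P:4](C(C)C)(C(C)C)C(C)C)(<-[CH:1](c2c(Cl)cc3c(nn(Cc4ccc(cc4)OC)n3)c2)=[CH2:6]1)[Cl:3]`. An arrow marks a ligand atom that lends electrons to the metal, and arrows from neighbouring carbons stand together for one side-on hold. What kind of step is it? What happens here is the loss of a beta hydrogen from a nickel alkyl to the metal. By the drawing, Ni2-H1 forms while C1-H1 breaks; C1 joins Ni2 as part of the bound alkene. What sits on the metal? At the start Ni2 carries triisopropylphosphine and chloride. At the start H1 and C1 are held by Ni2 in an agostic contact that is not drawn. On Ni2, C6 lies opposite P4 at the start and the former H1 opposite Cl3 at the end; rearranged forms were not examined. A neural network potential named OrbMol v2 provided both geometries and energies. All three points were computed with paired spins, as a singlet.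

The forecaster was given the structures, the type of step, the method and a remark on the start, and no number. The forecaster took the start for an agostic nickel alkyl in which much of the approach had already been paid for, with C1-H1 weakened by its contact with Ni2. It judged that only a short slide of H1 onto Ni2 remained, while C1 and C6 tightened toward a double bond. The chloride, it reasoned, left the metal poor enough in electrons to accept the hydride, and the large phosphine did not block the motion and kept its strong donor away from the site of the new hydride. The electron-poor aryl ring on C1 seemed to weaken C1-H1 further and to stabilise the developing alkene by conjugation. Against this it set a small cost from the bulk at C1 and the stability of the agostic start, which kept the barrier from vanishing. For first-row nickel with the contact already formed, it therefore foresaw a shallow path and a product-like saddle point, with Ni2-H1 slightly stretched from a true hydride length.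

What did the calculation find? In the reactant form C1-H1 reads 1.25 Å, and Ni2-C1 is 2.09 Å in the reactant form. How far does the hydrogen travel toward the metal? In the reactant form Ni2-H1 is 1.60 Å, at the transition state 1.44 Å, in the product form 1.44 Å. The guess for Ni2-H1 at the saddle, 1.46 Å, turned out 0.02 Å too long. No length is given for C1-H1 in the transition structure, where the method is less certain. What do the other contacts do? In the reactant form Ni2-C6 is 1.89 Å, at the transition state 2.01 Å. C6-C1 runs from 1.47 Å in the reactant form to 1.40 Å at the saddle point and to 1.36 Å in the product form. Ni2-P4 stands at 2.19 Å at the saddle, against 2.26 Å in the reactant form and 2.15 Å in the product form. Ni2-Cl3 goes from 2.18 Å in the reactant form to 2.22 Å at the saddle and to 2.25 Å in the product form. In the reactant form the angle C6-Ni2-Cl3 is 98°, at the saddle point 94°, in the product form 91°.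

OrbMol v2 imitates ωB97M-V/def2-TZVPD, and a small network taught at that level on like steps corrected the electronic energies. How high is the barrier? Barriers count from the first minimum, in gas-phase electronic energy, unless noted. The step passes through a saddle point 1.9 kcal/mol above the start in electronic energy. The barrier comes from a single initial conformer. For the barrier in electronic energy the forecast stood at 5.0 kcal/mol, 3.1 kcal/mol too high. The step then has a barrier that comes to 1.6 kcal/mol in free energy (298 K, one atmosphere, low modes treated after Grimme). The thermal terms come from the potential without the correction. Where does the end lie? The end lies at -0.8 kcal/mol in electronic energy against the start, which counts as level. In free energy at 298 K, end minus start is -0.4 kcal/mol. How firm is this barrier? One barrier of the step, forward or back, lies near the error of the method. Zero-point energy is left out of the electronic energies, and a hydrogen moves in this step.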